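`C[c:3]1[n:6][n:9][cH:11][n:5][n:7]1.COC(OC)[CH:2]=[CH2:1]`

Bonds to make: C3-C2 and C11-C1, in `C[c:3]1[n:6][n:9][cH:11][n:5][n:7]1.COC(OC)[CH:2]=[CH2:1]>>COC(OC)[C@@H:2]1[C@@:3]2(C)[N:6]=[N:9][C@H:11]([N:5]=[N:7]2)[CH2:1]1`. As drawn, from left to right, this step is a Diels-Alder reaction of an azine with an alkene. Nothing breaks as drawn; the other changes are changes of bond order. The azine is a six-membered ring of four nitrogens and two carbons. C3 carries a methyl group and C11 a hydrogen; N6 and N9 link them along one edge of the ring, N7 and N5 along the other. The alkene is a terminal methylene, C1, doubly bonded to C2, and C2 carries a hydrogen and a carbon with two methoxy groups and its own hydrogen. The product is a single bicyclic molecule with C3 and C11 as bridgeheads, spanned by three two-atom bridges: N6-N9, N7-N5 and C2-C1. C2-C1 drops to a single bond. N6-N9 and N7-N5 each rise to a double bond. C3-N6, C3-N7, N5-C11 and N9-C11 each drop to a single bond. In the product C3 bears the methyl group, N6, N7 and C2; C11 bears its hydrogen, N5, N9 and C1. A reaction energy is the difference between the separate, relaxed molecules of the two sides; the comparison is of electronic energies in the gas phase; only the level of the energy changes: the geometries are those of B3LYP-D3(BJ)/def2-SVP. At B3LYP-D3(BJ)/def2-SVP this step's reaction energy is -26.2 kcal/mol; at B3LYP-D3(BJ)/def2-TZVP it is -19.2 kcal/mol: a shift of +7.0 kcal/mol. Within the class, over 586 counted steps, the shift has its median at +6.0 kcal/mol; +5.1 kcal/mol to +7.5 kcal/mol holds eight of ten; this step is among those counted and lies inside that span. With a further step of this class in hand, the class's rule gives its reaction energy at B3LYP-D3(BJ)/def2-TZVP as the one at B3LYP-D3(BJ)/def2-SVP plus 6.0 kcal/mol; the margin is 1.5 kcal/mol, that span's farthest reach from its median; that margin is on the change of level alone. Applied to this step, the rule turns -26.2 kcal/mol into -20.2 kcal/mol (plus 6.0 kcal/mol); at B3LYP-D3(BJ)/def2-TZVP the calculation gives -19.2 kcal/mol; 1.0 kcal/mol apart, inside the margin. For steps of this kind the more reliable ωB97M-V/def2-TZVP puts the reaction energy about 10 kcal/mol lower than B3LYP-D3(BJ)/def2-TZVP does, which would make it about -29 kcal/mol for this step.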